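The forecaster looked at `CC(=O)[N-:9][N+:1](C)=[CH2:2].Fc1ccccc1[C:8]#[CH:4]>>CC(=O)[N:9]1[N:1](C)[CH2:2][C:8](c2ccccc2F)=[CH:4]1` and reasoned that the methylene carbon and the acylated nitrogen would reach for the alkyne at once. The step drawn here, read from left to right, is a 1,3-dipolar cycloaddition of an azomethine imine to an alkyne. Partner A is `[CH2:2]=[N+:1](C)[N-:9]C(C)=O`, which bears N1, C2 and N9, and partner B is `[CH:4]#[C:8]c1ccccc1F`, which bears C4 and C8. In the drawing, N1 carries the positive charge and a methyl group and is double-bonded to C2, while N9 carries the negative charge and an acetyl group. On the other side, C8 bears the aromatic ring with its fluorine in the ortho position, and C4 is the terminal carbon with its hydrogen. The bonds C2-C8 and N9-C4 form. C2-N1 drops to a single bond, and C8-C4 drops to a double bond. The product contains a new five-membered ring.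

The forecaster reasoned that the acetyl group would draw the negative charge of N9 into its carbonyl. It reasoned that this would lower the energy of the dipole and that N9 would be a sluggish nucleophile. The nitrogen end was thought to trail in the attack. The forecaster mistakenly took the unsubstituted C2 to carry the largest occupied-orbital coefficient of the dipole, which in an azomethine imine lies on the end nitrogen, N9, and so expected C2 to lead the attack on C8. The forecaster reasoned that the aryl ring would polarise the alkyne and, probably mistakenly since such a ring usually makes the terminal C4 the better acceptor, that C8 would accept this electron flow. C4 would then be left to pair with the nitrogen. The forecaster expected the carbon-carbon distance to be noticeably shorter than the nitrogen-carbon distance at the transition state. The forecaster argued that the acyl stabilisation and the lost conjugation of the alkyne would push the barrier up. It reasoned that trading two pi bonds for two sigma bonds would make the step exothermic and that both new bonds should still be long at the transition state. It judged the transition state central given the fairly advanced carbon-carbon contact.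

The saddle point located by the calculation has a single imaginary frequency of 376i cm-1. Of the stretching of the two forming bonds in the imaginary mode, C2-C8 makes up 67%, and of the stretching of the two forming bonds in the imaginary mode, N9-C4 makes up 33%. The geometry of this structure comes next, one new bond at a time. The optimised structure has C2-C8 at 2.25 Å at the transition state. The forecast of 2.25 Å for C2-C8 turned out exactly right, which counts as a hit. The finished ring has C2-C8 at 1.52 Å at the product end of the path. The second new bond appears in the saddle-point structure with N9-C4 at 2.23 Å at the transition state. The forecast of 2.50 Å for N9-C4 turned out 0.27 Å too long. The finished ring has N9-C4 at 1.39 Å at the product end of the path.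

Distances alone leave open how much bonding exists at this geometry. Bond orders are Wiberg bond orders in the IAO basis and charges are IAO charges, at B3LYP-D3(BJ)/def2-SVP. The saddle point carries a C2-C8 bond order of 0.30 at the transition state and an N9-C4 bond order of 0.28. The saddle point also shows a C2-N1 bond order of 1.43 and a C8-C4 bond order of 2.47. How far have the new bonds come? C2-C8 has covered 30% of the way to its product bond order, and N9-C4 has covered 24% of the way to its product bond order. On average the two forming bonds stand at 27% of their change in bond order. The blind forecast that the transition state would be central does not hold: this is an early transition state.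

The next question is how much charge passes between the two molecules. Partner A has given up 0.09 e of charge at the transition state, and partner B has taken up 0.09 e of charge at the transition state. On the attacking nitrogen, the path starts with -0.40 e on N9 at the reactant end of the path and reaches -0.31 e on N9 at the transition state. The frontier orbitals of the separate molecules give the matching picture of the two possible directions of electron flow. Partner A has the HOMO of partner A at -6.3 eV at B3LYP-D3(BJ)/def2-SVP and the LUMO of partner A at -1.6 eV at B3LYP-D3(BJ)/def2-SVP. Partner B has the HOMO of partner B at -6.7 eV at B3LYP-D3(BJ)/def2-SVP and the LUMO of partner B at -1.3 eV at B3LYP-D3(BJ)/def2-SVP. The gap from the HOMO of partner A to the LUMO of partner B at B3LYP-D3(BJ)/def2-SVP, 5.0 eV, and the gap from the HOMO of partner B to the LUMO of partner A at B3LYP-D3(BJ)/def2-SVP, 5.1 eV, are about the same.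

Energies come last, starting with the price of reaching the saddle-point geometry. What follows is electronic energy at ωB97M-V/def2-TZVP on geometries from B3LYP-D3(BJ)/def2-SVP in the gas phase, with each barrier counted from the separated molecules, wherever nothing else is named. The electronic distortion energy of partner A at B3LYP-D3(BJ)/def2-SVP in the gas phase, 13.8 kcal/mol, is larger than that of partner B, 10.6 kcal/mol. The 13.8 kcal/mol of electronic energy to distort partner A, the 10.6 kcal/mol of electronic energy to distort partner B and the electronic interaction energy of -18.9 kcal/mol between them add up to the barrier of 5.5 kcal/mol in electronic energy above the separated molecules at B3LYP-D3(BJ)/def2-SVP in the gas phase. A surrounding medium also enters the picture. At B3LYP-D3(BJ)/def2-SVP, in electronic energy, the SMD (solvation model based on density) continuum model of toluene in place of the gas phase raises the barrier, counted from the separated molecules, by 1.1 kcal/mol. At B3LYP-D3(BJ)/def2-SVP, in electronic energy, the SMD (solvation model based on density) continuum model of acetonitrile in place of the gas phase raises the barrier, counted from the separated molecules, by 2.5 kcal/mol. The step as a whole comes with a -65.1 kcal/mol reaction energy between the separate, relaxed molecules of the two sides, in electronic energy at ωB97M-V/def2-TZVP//B3LYP-D3(BJ)/def2-SVP in the gas phase. The height of the barrier across the functionals remains. Keeping the structures of the saddle point and of the minima on both sides as B3LYP-D3(BJ)/def2-SVP gave them, the barrier in electronic energy above the separated molecules in the gas phase is 5.5 kcal/mol at B3LYP-D3(BJ)/def2-SVP, 4.3 kcal/mol at PBE0-D3(BJ)/def2-SVP, 10.2 kcal/mol at ωB97X-D/6-311+G(d,p), 11.6 kcal/mol at ωB97X-D/def2-TZVP and 9.4 kcal/mol at ωB97M-V/def2-TZVP. The blind forecast of 13.0 kcal/mol for the barrier in electronic energy above the separated molecules at ωB97M-V/def2-TZVP//B3LYP-D3(BJ)/def2-SVP in the gas phase turned out 3.6 kcal/mol too high.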